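Start with `C[Si](C)(C)O[C@@H:1]([O:2][CH:7]=[CH2:6])[CH:5]=[CH2:4]` and look at what hangs on the reacting atoms. C1 is a carbon bearing two oxygens. One of them carries the trimethylsilyl group and takes no part in the bond changes. The other is O2, which links C1 to a vinyl group made of C7 and C6. C1 also carries a second vinyl group, C5 and C4. The two terminal methylene carbons, C6 and C4, are the free ends of a chain of six atoms that runs C6, C7, O2, C1, C5, C4.

The product is `C[Si](C)(C)O/[CH:1]=[CH:5]\[CH2:4][CH2:6][CH:7]=[O:2]`. Comparing the two drawings gives the bookkeeping. C6-C4 forms, joining the two methylene ends. O2-C1 breaks, so the ether link in the middle of the chain is lost. C7-O2 rises to a double bond, which gives the aldehyde. C1-C5 rises to a double bond, which gives the silyl enol ether. C6-C7 drops to a single bond, and C5-C4 drops to a single bond. At the transition state the reacting atoms form a ring of six atoms, in a chair shape.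

The drawings leave several things open. Do the new carbon-carbon bond and the departing carbon-oxygen bond change together, or one after the other? Where on the path does the transition state lie? How high is the barrier?

Two conventions come in here, ahead of any number. For the bonds, bond orders are Wiberg bond orders in the IAO basis. For the energies, energies are given in electronic energy at B3LYP-D3(BJ)/def2-SVP in the gas phase, unless something else is named, and a barrier is counted from the minimum at the reactant end of the path.

The walk starts at the reactant end, and the things to look at are the gap between the two methylene carbons and the state of the ether link at C1. In the calculation, 1% into the stretch of the path in which the bonds change, the electronic energy at B3LYP-D3(BJ)/def2-SVP in the gas phase stands at 11.6 kcal/mol above the minimum at the reactant end of the path; C6-C4 is 2.84 Å long (bond order 0.03), O2-C1 is 1.50 Å long (0.83).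

Next comes the question of sequence, which concerns the same two bonds. According to the computed bond orders, along the path O2-C1 changes before C6-C4. Each bond has its own marker for this: O2-C1 is half changed at 30% of the stretch of the path in which the bonds change, while C6-C4 is half changed at 61% of that stretch.

Now the top of the path. As for its location, the transition state lies at 40% of that stretch. The calculation puts there a barrier of 23.4 kcal/mol in electronic energy above the minimum at the reactant end of the path at B3LYP-D3(BJ)/def2-SVP in the gas phase. A single-point energy on the same geometries returns a barrier of 30.4 kcal/mol in electronic energy above the minimum at the reactant end of the path at ωB97M-V/def2-TZVP//B3LYP-D3(BJ)/def2-SVP in the gas phase.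

What remains is the product end. The things to check there are whether the two methylene carbons have reached bonding distance, how much is left between O2 and C1, and where the energy stands against the starting minimum. Close to the end of the walk, 96% into the stretch of the path in which the bonds change, the electronic energy at B3LYP-D3(BJ)/def2-SVP in the gas phase stands at 4.6 kcal/mol below the minimum at the reactant end of the path; C6-C4 is 1.70 Å long (bond order 0.89), O2-C1 is 2.48 Å long (0.03).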